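`CS(=O)(=O)[C:9]([CH:1]=[CH2:7])=[CH2:3].C/[CH:4]=[CH:8]\[N+](=O)[O-]`

Look first at what sits on the reacting carbons. In one molecule a methylsulfonyl group stands on C9; C9 is doubly bonded to C3 and singly bonded to C1, and C1 is doubly bonded to C7. In the other molecule C4 and C8 are doubly bonded, with a methyl group on C4 and a nitro group on C8. Here is the reaction as drawn: `CS(=O)(=O)[C:9]([CH:1]=[CH2:7])=[CH2:3].C/[CH:4]=[CH:8]\[N+](=O)[O-]>>CS(=O)(=O)[C:9]1=[CH:1][CH2:7][C@H:4](C)[C@H:8]([N+](=O)[O-])[CH2:3]1`. As drawn, from left to right, this step is a Diels-Alder reaction. C7-C4 forms, C3-C8 forms, and C1-C9 rises to a double bond. C7-C1 drops to a single bond, C9-C3 drops to a single bond, and C4-C8 drops to a single bond. At the transition state the reacting atoms form a ring of six atoms, and it is endo, with the nitro group as reference.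

So how high is the barrier of this step? And when you say "the barrier", which kind of energy do you mean, counted from where? Unless the sentence names something else, read every energy as electronic energy at ωB97M-V/def2-TZVP on geometries from B3LYP-D3(BJ)/def2-SVP in the gas phase and every barrier as measured from the separated molecules. Take the bare electronic energy: the calculation gives a barrier of 17.7 kcal/mol in electronic energy above the separated molecules at ωB97M-V/def2-TZVP//B3LYP-D3(BJ)/def2-SVP in the gas phase.

Now go through the kinds of energy one at a time. Zero-point energy is the vibrational energy that a molecule keeps even in its lowest vibrational state. Include it and you have a barrier of 19.6 kcal/mol in electronic energy with zero-point energy above the separated molecules at ωB97M-V/def2-TZVP//B3LYP-D3(BJ)/def2-SVP in the gas phase. What about enthalpy? There you find a barrier of 18.7 kcal/mol in enthalpy above the separated molecules at ωB97M-V/def2-TZVP//B3LYP-D3(BJ)/def2-SVP in the gas phase. And free energy? The computed value is a barrier of 33.6 kcal/mol in free energy (harmonic, 1 atm) above the separated molecules at ωB97M-V/def2-TZVP//B3LYP-D3(BJ)/def2-SVP in the gas phase. Change the treatment of the low modes and you have a barrier of 34.1 kcal/mol in free energy (low modes after Grimme, 1 atm) above the separated molecules at ωB97M-V/def2-TZVP//B3LYP-D3(BJ)/def2-SVP in the gas phase. Now the standard state: with harmonic modes you get a barrier of 31.8 kcal/mol in free energy (harmonic, 1 M) above the separated molecules at ωB97M-V/def2-TZVP//B3LYP-D3(BJ)/def2-SVP in the gas phase. With the Grimme treatment you get a barrier of 32.2 kcal/mol in free energy (low modes after Grimme, 1 M) above the separated molecules at ωB97M-V/def2-TZVP//B3LYP-D3(BJ)/def2-SVP in the gas phase.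

From where do you count? Move the zero and you have a barrier of 22.5 kcal/mol in electronic energy above the complex of the two partners at ωB97M-V/def2-TZVP//B3LYP-D3(BJ)/def2-SVP in the gas phase. On that zero, free energy gives a barrier of 27.5 kcal/mol in free energy (harmonic, 1 atm) above the complex of the two partners at ωB97M-V/def2-TZVP//B3LYP-D3(BJ)/def2-SVP in the gas phase. With the Grimme treatment you have a barrier of 26.1 kcal/mol in free energy (low modes after Grimme, 1 atm) above the complex of the two partners at ωB97M-V/def2-TZVP//B3LYP-D3(BJ)/def2-SVP in the gas phase.

How far apart are the two zeros? Turn now to the method used for the geometries. Counted from the complex of the two partners the barrier in electronic energy at B3LYP-D3(BJ)/def2-SVP in the gas phase is 7.4 kcal/mol higher than counted from the separated molecules. Keep basis-set superposition in mind: with a double-zeta basis, partners that sit close use each other's basis functions, so the complex and the saddle point both come out a few kcal/mol too low relative to the separated molecules.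

And where does the step lead? The step shows a reaction energy that comes to -44.3 kcal/mol in electronic energy between the minima at the two ends of the path at B3LYP-D3(BJ)/def2-SVP in the gas phase. It ends with a reaction energy that comes to -48.5 kcal/mol in electronic energy between the minima at the two ends of the path at ωB97M-V/def2-TZVP//B3LYP-D3(BJ)/def2-SVP in the gas phase.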